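`c1ccc(C[C:4]2=[CH:6][CH:3]=[CH:1][CH2:5][S:9]2)cc1>>c1ccc(C[C:4](=[S:9])/[CH:6]=[CH:3]\[CH:1]=[CH2:5])cc1`

`COC(=O)[C:4]1=[CH:6][CH:3]=[CH:1][CH2:5][S:9]1>>COC(=O)[C:4](/[CH:6]=[CH:3]\[CH:1]=[CH2:5])=[S:9]`

The pair shown is made of two reactions of a single class: each time, from left to right as drawn, a six-electron ring opening of a 2H-thiopyran, in which the bond from sulfur to the saturated ring carbon breaks, to an open-chain thiocarbonyl compound with a cis middle double bond.

The benzyl member and the methoxycarbonyl member share one skeleton and one set of labels. Each left-hand side is a six-membered sulfur ring with a saturated methylene carbon beside the sulfur. Its atoms in ring sequence are S9, C4, C6, C3, C1 and C5, with C5 closing back onto S9. Each right-hand side is an open chain with the sequence S9, C4, C6, C3, C1, C5: thiocarbonyl sulfur at one end, terminal methylene at the other. For both members, S9-C5 breaks. S9-C4, C3-C6 and C5-C1 each rise to a double bond, and C6-C4 and C1-C3 each drop to a single bond. The one group that changes stands on C4. In the benzyl member, the group's methylene carbon is bonded to C4, with the phenyl ring one atom out. In the methoxycarbonyl member, the group's carbonyl carbon is bonded to C4, with the two oxygens one atom out. On each side the group sits directly on an atom whose bonds change: on the left on the ring carbon between S9 and C6, on the right on the thiocarbonyl carbon.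

Structures are not part of the comparison: reactants and products are those of B3LYP-D3(BJ)/def2-SVP, and so are the harmonic frequencies; reaction energies are ranked with their signs, the more negative being the lower, and not ranked at 1.0 kcal/mol or less apart; right-hand side less left-hand side, taken between the reactant and the product, each at its lowest located minimum: that is either member's reaction energy; the reaction energies compared come from the single level B3LYP-D3(BJ)/def2-SVP, for the gas phase; the conditions behind a free energy are an ideal gas at 1 atm for each molecule, and 298.15 K.

In electronic energy, 14.1 kcal/mol is computed as the reaction energy of the benzyl member, 19.2 kcal/mol as that of the methoxycarbonyl member; the benzyl member's reaction energy is the lower of the two, by 5.1 kcal/mol.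

Taken in free energy, the reaction energy is 12.2 kcal/mol in the benzyl member's case and 16.5 kcal/mol in the methoxycarbonyl member's, so that the benzyl member lies 4.3 kcal/mol lower.

On paper, the methoxycarbonyl member's reaction forwards and the benzyl member's backwards add up to an exchange, whose energy is the methoxycarbonyl member's reaction energy less the benzyl member's.

Between electronic energy and free energy the shifts in reaction energy are -1.9 kcal/mol for the benzyl member, -2.7 kcal/mol for the methoxycarbonyl member; with its sign, the difference is +5.1 kcal/mol before and +4.3 kcal/mol after the change, 0.8 kcal/mol apart.

In this class, where 222 pairs of 205 reactions are counted, a reaction energy shifts by 2.8 kcal/mol in the median, a difference by 0.3 kcal/mol (sizes only); eight in ten differences change by 0.6 kcal/mol at most; of 181 pairs with a lower member in electronic energy, that member is still the lower in free energy in 171, the other one in none, and the call is too close in 10; this pair was itself counted for the class.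

In the case of one more pair from this class, estimate the difference in free energy by the one in electronic energy; eight times out of ten the two lie within 0.6 kcal/mol; in 171 of the 181 ranked pairs the lower member stays the same; a difference changes by 0.3 kcal/mol in the median, a reaction energy on its own shifts by 2.8 kcal/mol: at least twice as much; agreement between the two settings is counted; the accuracy of the harmonic treatment is a separate matter.

This pair's own difference changes by 0.8 kcal/mol between the two settings, outside the rule's 0.6 kcal/mol; the ranking is the same both times: the benzyl member lies lower in electronic energy and in free energy.

How often such an estimate holds was counted on some computed cases of the class; for further cases it may hold less often.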